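`CC(=O)N(C)[C@H:4](C)[CH2:5][O:1][C:8](C)=[O:3]>>C[C:8]([OH:3])=[O:1].CC(=O)N(C)[C:4](C)=[CH2:5]`

`C[C:8](=[O:3])[O:1][CH2:5][C@H:4](C)C(F)(F)F>>C[C:8]([OH:3])=[O:1].C[C:4](C(F)(F)F)=[CH2:5]`

The two reactions drawn here belong to one class: read from left to right, each is an ester pyrolysis (syn elimination of an acid from a carboxylic or carbonic ester).

What stays the same in the acetyl(methyl)amino member and the trifluoromethyl member is the working end of the molecule. Each is an acetate ester of a primary alcohol. The ester oxygen O1 links the carbonyl carbon C8 to the methylene carbon C5, and the carbonyl oxygen O3 is double-bonded to C8, which also carries a methyl group. C5 is joined to C4, a stereocentre that carries a methyl group and the hydrogen H4.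

In both members, H4-O3 forms, while H4-C4 and C5-O1 break. C4-C5 rises to a double bond, O1-C8 rises to a double bond, and C8-O3 drops to a single bond. At the transition state, the reacting atoms form a ring of six atoms.

The one change is the group attached directly to C4, an atom whose bond to H4 breaks. The acetyl(methyl)amino member has a nitrogen there, bearing a methyl and an acetyl group. The trifluoromethyl member has a carbon there, bearing three fluorines.

Each member gives acetic acid, with the former H4 on O3, and an alkene. In that alkene, C5 is a terminal methylene and C4 carries the methyl group and the changed group.

Gaps of 1.0 kcal/mol or less are left uncalled; both media use one set of geometries, optimised in the gas phase; all barriers here are electronic energies from one level, B3LYP-D3(BJ)/def2-SVP; either member's barrier starts from the reactant at its lowest located minimum.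

In the gas phase one finds a barrier of 50.5 kcal/mol for the acetyl(methyl)amino member and of 47.7 kcal/mol for the trifluoromethyl member; the trifluoromethyl member's is the lower by 2.8 kcal/mol.

The barriers in a conductor-like polarizable continuum model of acetonitrile are 50.1 kcal/mol for the acetyl(methyl)amino member and 47.7 kcal/mol for the trifluoromethyl member; the trifluoromethyl member's is the lower by 2.4 kcal/mol.

Set against the gas phase, the conductor-like model of acetonitrile moves the acetyl(methyl)amino member's barrier by -0.4 kcal/mol and the trifluoromethyl member's by 0.0 kcal/mol; the gap between the two, counted as the trifluoromethyl member's barrier less the acetyl(methyl)amino member's, changes from -2.8 kcal/mol to -2.4 kcal/mol, by 0.4 kcal/mol.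

Among 157 counted pairs that 169 reactions of the class form, the sizes of the moves have these medians: 0.6 kcal/mol for a barrier, 0.6 kcal/mol for a gap; for eight of ten gaps the move is 1.4 kcal/mol or less; where the gap is called in the gas phase, in 105 pairs, the order holds in the conductor-like model of acetonitrile in 99, turns in none and is too close to call in 6; this pair is among those counted.

When a further pair of the class is taken up, the estimate of the gap in the conductor-like model of acetonitrile is the gap in the gas phase, to within 1.4 kcal/mol in eight cases of ten; a single barrier moves no further here than a gap: 0.6 kcal/mol in the median against 0.6 kcal/mol; none of these numbers says how accurate the continuum model is.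

This pair's gap moves by 0.4 kcal/mol, within the allowance of 1.4 kcal/mol; the pair's order holds: the trifluoromethyl member has the lower barrier in the gas phase and in the conductor-like model of acetonitrile.

How often such an estimate holds was counted on some computed cases of the class; for further cases it may hold less often.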